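`c1ccc(/[CH:3]=[CH:9]/[O:4][CH2:1][C:5]#[CH:6])nc1>>c1ccc([C@@H:3]([CH:6]=[C:5]=[CH2:1])[CH:9]=[O:4])nc1`

`c1ccc(O/[CH:3]=[CH:9]/[O:4][CH2:1][C:5]#[CH:6])cc1>>c1ccc(O[C@@H:3]([CH:6]=[C:5]=[CH2:1])[CH:9]=[O:4])cc1`

Read from left to right, both reactions drawn here are of one class: each is a propargyl Claisen-type [3,3]-sigmatropic rearrangement to an allene.

The single change between the two structures is the group on C3: the 2-pyridyl member carries a 2-pyridyl group there, joined through the ring carbon next to the ring nitrogen, and the phenoxy member carries a phenoxy group, joined through its oxygen atom. The remaining chain of each reactant is the same vinyl propargyl ether: C3 is double-bonded to C9, C9 is bonded to O4, and O4 bears the methylene carbon C1, which is joined to C5, itself triple-bonded to the terminal carbon C6. In both members one bond forms, C3-C6, and one breaks, O4-C1. The reacting atoms C3, C9, O4, C1, C5 and C6 form a ring of six atoms at the transition state. C9-O4 rises to a double bond, C3-C9 drops to a single bond, C1-C5 rises to a double bond, and the triple bond C5-C6 becomes a double bond. The changed group thus stands directly on an atom that gains a bond. Each product is an aldehyde, with C9 as its carbonyl carbon, and an allene running C1, C5, C6, attached to C3 through C6.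

Each structure is the one optimised in the gas phase, with the solvent model added by a single-point calculation; either member's barrier starts from the reactant at its lowest located minimum; electronic energy and the level B3LYP-D3(BJ)/def2-SVP apply to every barrier here; gaps of 1.0 kcal/mol or less are left uncalled.

In the gas phase the barrier is 28.5 kcal/mol for the 2-pyridyl member and 24.0 kcal/mol for the phenoxy member: the phenoxy member has the lower barrier, by 4.5 kcal/mol.

The 2-pyridyl member comes to a barrier of 28.8 kcal/mol in a conductor-like polarizable continuum model of acetonitrile, the phenoxy member to one of 24.8 kcal/mol, a gap of 4.0 kcal/mol with the phenoxy member as the lower.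

With the change of medium the 2-pyridyl member's barrier moves by +0.3 kcal/mol and the phenoxy member's by +0.8 kcal/mol; with its sign, as the phenoxy member's barrier less the 2-pyridyl member's, the gap reads -4.5 kcal/mol and then -4.0 kcal/mol: a move of 0.5 kcal/mol.

For the 79 pairs counted in this class, which 54 reactions make up, a gap moves by 0.4 kcal/mol in the median where a barrier moves by 0.5 kcal/mol (sizes alone), and by 0.7 kcal/mol or less in eight pairs of ten; of the 64 pairs whose gap is called in the gas phase, the order in the conductor-like model of acetonitrile is the same in 62, the reverse in none and too close to call in 2; the count takes in this pair too.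

Should a further pair of this class come up, the gap in the gas phase carries over to the conductor-like model of acetonitrile as it is, within 0.7 kcal/mol in eight cases of ten; a single barrier moves further, though by less than twice as much: 0.5 kcal/mol in the median against 0.4 kcal/mol; the 0.7 kcal/mol comes from the spread of the gaps' moves and says nothing of the error of the continuum model.

With 0.5 kcal/mol, the move of this pair's gap lies within the allowance of 0.7 kcal/mol; and the order stands: the lower barrier is the phenoxy member's in the gas phase and in the conductor-like model of acetonitrile.

How often such an estimate holds was counted on some computed cases of the class; for further cases it may hold less often.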